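`C[C:6](C)=[C:8]=O.Cl[C:1]#[CH:4]>>C[C:6]1(C)[C:8](=O)[C:1](Cl)=[CH:4]1`

`C[C:6](C)=[C:8]=O.c1coc([C:1]#[CH:4])c1>>C[C:6]1(C)[C:8](=O)[C:1](c2ccco2)=[CH:4]1`

Each of the two reactions drawn here, read from left to right, is a [2+2] cycloaddition of a ketene with an alkyne to a cyclobutenone.

The single change between the two structures lies on C1: this alkyne carbon bears a chlorine atom in the chloro member and a furan ring, attached through the ring carbon next to its oxygen atom, in the 2-furyl member. C1 is itself a reacting atom, and the changed group sits directly on an atom that gains a bond. The other alkyne carbon, C4, carries a hydrogen atom in both members. The ketene partner is the same in both reactions: C6 bears two methyl groups and is double-bonded to C8, which is double-bonded to oxygen. In each reaction, two bonds form, C6-C4 and C8-C1. C6-C8 drops to a single bond. C1-C4 is a triple bond in the alkyne and a double bond in the product. Each product is a four-membered ring ketone. Its ring runs from C6 to C8, on to C1 and C4, and back to C6. In this ring, C8 carries the carbonyl oxygen, C6 carries the two methyl groups, and C1 carries the chlorine atom or the furan ring beside the carbonyl carbon.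

Either member's barrier starts from the separated molecules; no structure is optimised anew for the other kind of energy: geometries and harmonic frequencies are those of B3LYP-D3(BJ)/def2-SVP; the numbers compared are barriers at B3LYP-D3(BJ)/def2-SVP in the gas phase; which barrier is the lower is said only for gaps over 1.0 kcal/mol; to get the zero-point-corrected energy, the harmonic vibrations' zero-point energy is added to the electronic energy.

The barriers in electronic energy are 24.1 kcal/mol for the chloro member and 23.0 kcal/mol for the 2-furyl member: the two lie 1.1 kcal/mol apart, and the 2-furyl member has the lower barrier.

The chloro member comes to a barrier of 23.8 kcal/mol in the zero-point-corrected energy, the 2-furyl member to one of 22.9 kcal/mol, a gap of 0.9 kcal/mol: too close to call.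

The change from electronic energy to the zero-point-corrected energy moves the chloro member's barrier by -0.3 kcal/mol and the 2-furyl member's by -0.1 kcal/mol; taken as the 2-furyl member's barrier less the chloro member's, the gap is -1.1 kcal/mol in electronic energy and -0.9 kcal/mol in the zero-point-corrected energy, a move of 0.2 kcal/mol.

With 60 pairs of 53 reactions of this class counted, a gap moves by 0.2 kcal/mol in the median where a barrier moves by 0.4 kcal/mol (sizes alone), and by 0.4 kcal/mol or less in eight pairs of ten; 50 of the pairs have a gap that is called in electronic energy: in the zero-point-corrected energy the order is kept in 47 of these, turned round in none and too close to call in 3; the count holds this pair too.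

As for a further pair of this class, take the gap in electronic energy as the estimate of the gap in the zero-point-corrected energy, usually to within 0.4 kcal/mol; the barriers themselves move at least twice as far: 0.4 kcal/mol in the median against 0.2 kcal/mol; how true the harmonic treatment is lies outside these numbers.

With 0.2 kcal/mol, the move of this pair's gap lies within the 0.4 kcal/mol that eight of ten keep; the pair's order, called in electronic energy, comes too close to call in the zero-point-corrected energy.

How often such an estimate holds was counted on some computed cases of the class; for further cases it may hold less often.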